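`Brc1ccc([C:6](=[O:7])[CH2:3][SiH3:8])cc1`

A: Start with what is drawn. C3 carries the silyl group and stands next to the carbonyl carbon C6. C6 also bears O7 and a para-bromophenyl ring.

B: Write out the step.

A: `Brc1ccc([C:6](=[O:7])[CH2:3][SiH3:8])cc1>>Brc1ccc([C:6]([O:7][SiH3:8])=[CH2:3])cc1`

B: Which bonds change?

A: Si8-O7 forms and Si8-C3 breaks, while C3-C6 rises to a double bond and C6-O7 drops to a single bond.

B: What class of step is that?

A: As drawn, from left to right, this step is a 1,3-shift of a silyl group from carbon to oxygen.

B: What would one forecast from the structures alone?

A: The forecaster pictured silicon bridging C3 and O7 at the saddle point. It reasoned that silicon would tolerate such a hypervalent arrangement. It expected the tight geometry to cost energy, since Si8-C3 would have to stretch before Si8-O7 had formed. The para-bromophenyl ring should ease the climb by stabilising charge on O7.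

B: And the energy balance of the whole step?

A: The forecaster argued that a stronger silicon-oxygen bond would outweigh the loss of the carbon-oxygen double bond. It expected conjugation of the new double bond with the ring to add to that drive.

B: How high is the saddle point, then?

A: The setting, unless another is named: electronic energy, ωB97M-V/def2-TZVP//B3LYP-D3(BJ)/def2-SVP, the gas phase, with a barrier measured from the reactant at its lowest located minimum. The calculation finds a barrier of 26.8 kcal/mol at ωB97M-V/def2-TZVP//B3LYP-D3(BJ)/def2-SVP in the gas phase, in electronic energy, above the reactant at its lowest located minimum. The blind forecast of 32.0 kcal/mol for the barrier in electronic energy above the reactant at its lowest located minimum at ωB97M-V/def2-TZVP//B3LYP-D3(BJ)/def2-SVP in the gas phase turned out 5.2 kcal/mol too high.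

B: What happens once vibrations enter?

A: With zero-point energy, the calculation has a barrier of 26.1 kcal/mol at ωB97M-V/def2-TZVP//B3LYP-D3(BJ)/def2-SVP in the gas phase, in electronic energy with zero-point energy, above the reactant at its lowest located minimum. Enthalpy comes to a barrier of 25.7 kcal/mol at ωB97M-V/def2-TZVP//B3LYP-D3(BJ)/def2-SVP in the gas phase, in enthalpy, above the reactant at its lowest located minimum. The harmonic treatment then yields a barrier of 27.1 kcal/mol at ωB97M-V/def2-TZVP//B3LYP-D3(BJ)/def2-SVP in the gas phase, in free energy (harmonic, 1 atm), above the reactant at its lowest located minimum. Grimme's treatment of the low modes brings a barrier of 26.8 kcal/mol at ωB97M-V/def2-TZVP//B3LYP-D3(BJ)/def2-SVP in the gas phase, in free energy (low modes after Grimme, 1 atm), above the reactant at its lowest located minimum.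

B: What about the standard state?

A: The standard state of a free energy for dissolved species is the reference concentration at which every species is counted. The harmonic treatment stands at a barrier of 27.1 kcal/mol at ωB97M-V/def2-TZVP//B3LYP-D3(BJ)/def2-SVP in the gas phase, in free energy (harmonic, 1 M), above the reactant at its lowest located minimum. Grimme's treatment stands at a barrier of 26.8 kcal/mol at ωB97M-V/def2-TZVP//B3LYP-D3(BJ)/def2-SVP in the gas phase, in free energy (low modes after Grimme, 1 M), above the reactant at its lowest located minimum.

B: Where else could the count begin?

A: The minimum at the reactant end of the path is a starting point of its own. Counting from there leaves a barrier of 26.5 kcal/mol at ωB97M-V/def2-TZVP//B3LYP-D3(BJ)/def2-SVP in the gas phase, in electronic energy, above the minimum at the reactant end of the path.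

B: Where does the step lead?

A: The path ends with a -7.2 kcal/mol reaction energy at ωB97M-V/def2-TZVP//B3LYP-D3(BJ)/def2-SVP in the gas phase, in electronic energy, between the minima at the two ends of the path. The step has a -6.8 kcal/mol reaction energy at ωB97M-V/def2-TZVP//B3LYP-D3(BJ)/def2-SVP in the gas phase, in electronic energy, between the reactant and the product, each at its lowest located minimum. The geometry's own method shows a -4.5 kcal/mol reaction energy at B3LYP-D3(BJ)/def2-SVP in the gas phase, in electronic energy, between the minima at the two ends of the path. The blind forecast of -13.0 kcal/mol for the reaction energy in electronic energy between the reactant and the product, each at its lowest located minimum at ωB97M-V/def2-TZVP//B3LYP-D3(BJ)/def2-SVP in the gas phase turned out 6.2 kcal/mol too low.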